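`Br/[CH:9]=[CH:4]/[CH:2]=[CH2:1].CCC(=O)/[CH:8]=[CH:5]/C`

Start with the ring of six reacting atoms at the saddle point: C1, C2, C4, C9, C5 and C8. Which step puts them there? This one: `Br/[CH:9]=[CH:4]/[CH:2]=[CH2:1].CCC(=O)/[CH:8]=[CH:5]/C>>CCC(=O)[C@@H:8]1[CH2:1][CH:2]=[CH:4][C@H:9](Br)[C@H:5]1C`. As drawn, from left to right, this step is a Diels-Alder reaction.

What can you read off the drawing? In `[CH2:1]=[CH:2]/[CH:4]=[CH:9]/Br`, C9 carries the bromine and C1 is a methylene end; in `C/[CH:5]=[CH:8]/C(=O)CC`, C8 carries the propanoyl group and C5 carries the methyl group. Two bonds form, C1-C8 and C9-C5. C2-C4 rises to a double bond, while C1-C2, C4-C9 and C8-C5 each drop to a single bond. The transition state is endo, with the propanoyl carbonyl group s-cis to the C8-C5 double bond.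

Where do the geometries come from? The saddle point and the minima on both sides were optimised at B3LYP-D3(BJ)/def2-SVP in the gas phase, and each other level you meet here is a single point on those geometries. That leaves two questions for you: how high is the barrier at each level, and how far do the numbers differ from level to level?

To fix the convention: what follows is electronic energy at B3LYP-D3(BJ)/def2-SVP in the gas phase, with each barrier counted from the separated molecules, wherever nothing else is named. The calculation starts you off with a barrier of 11.9 kcal/mol in electronic energy above the separated molecules at B3LYP-D3(BJ)/def2-SVP in the gas phase. Now take the first single point, which gives a barrier of 25.0 kcal/mol in electronic energy above the separated molecules at B3LYP/6-31G(d)//B3LYP-D3(BJ)/def2-SVP in the gas phase. The second single point brings a barrier of 18.2 kcal/mol in electronic energy above the separated molecules at ωB97M-V/def2-TZVP//B3LYP-D3(BJ)/def2-SVP in the gas phase.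

What about the two ends of the path? On the optimised minima you find a reaction energy that comes to -43.7 kcal/mol in electronic energy between the separate, relaxed molecules of the two sides at B3LYP-D3(BJ)/def2-SVP in the gas phase. The first single point yields a reaction energy that comes to -33.3 kcal/mol in electronic energy between the separate, relaxed molecules of the two sides at B3LYP/6-31G(d)//B3LYP-D3(BJ)/def2-SVP in the gas phase. The second yields a reaction energy that comes to -46.0 kcal/mol in electronic energy between the separate, relaxed molecules of the two sides at ωB97M-V/def2-TZVP//B3LYP-D3(BJ)/def2-SVP in the gas phase.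

Now go back to the barrier and take the shifts in the same order. For the first single point, with B3LYP-D3(BJ)/def2-SVP as the reference, B3LYP/6-31G(d)//B3LYP-D3(BJ)/def2-SVP gives a barrier, counted from the separated molecules, that is 13.1 kcal/mol higher, in electronic energy in the gas phase. And for the second, with B3LYP-D3(BJ)/def2-SVP as the reference, ωB97M-V/def2-TZVP//B3LYP-D3(BJ)/def2-SVP gives a barrier, counted from the separated molecules, that is 6.3 kcal/mol higher, in electronic energy in the gas phase.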